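This molecule is built on a six-membered piperazine ring, with its two nitrogens facing each other across the ring. One nitrogen carries a phenyl ring with two chlorines on neighbouring carbons. The ring carbon beside that nitrogen is a stereocentre and holds a secondary amide, whose nitrogen leads through a methylene group to a thiophene. The other ring nitrogen carries a carbonyl group, and that carbonyl joins a benzothiazole, a benzene ring fused to a thiazole. The link runs through the thiazole carbon that sits between sulfur and nitrogen.

`c1cccc2s[c:6]([n:5]c12)[C:1]([N:4]1[CH2:7][C@H](N(c2cc(Cl)c(Cl)cc2)C[CH2:3]1)C(=O)NCc1cccs1)=[O:2]`

No bond forms or breaks: this is a turn about the bond from carbon to nitrogen in a tertiary amide. The turning bond is C1-N4, and it joins the carbonyl to the piperazine. On the nitrogen end sit the ring methylenes C3 and C7, and C7 is the one bonded to the stereocentre. On the carbon end sit O2 and the benzothiazole carbon C6, which lies between sulfur and N5.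

The drawing leaves several questions open. Which ring carbon does O2 face at each end of the turn? What happens to the bond and to the nitrogen at the top? Does the benzothiazole stay put on its carbonyl? What does the passage cost?

The neural network potential OrbMol v2 supplied both energies and geometries. The side of O2 is held by C3 in the starting form and by C7 in the final form. At the top of the barrier the torsion angle O2-C1-N4-C7 comes to 63°; it is about -175° in the starting form and about -5° in the final form. The dihedral angle O2-C1-N4-C3 moves from about 10° through -66° at the top of the barrier to about -155°. At the top of the barrier both groups on N4 lean toward O2, one on each face of the carbonyl plane.

Now the bonds around the carbonyl. In the starting form C1-N4 is 1.35 Å, at the top of the barrier 1.44 Å, in the final form 1.36 Å. C1-O2 is 1.22 Å in the starting form, 1.20 Å at the top of the barrier and 1.21 Å in the final form. C1-C6 moves from 1.50 Å through 1.49 Å at the top of the barrier to 1.51 Å. At the top of the barrier the sum of the three bond angles at N4 comes to about 340°; it is 360° in the starting form and 354° in the final form.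

The fused ring system takes part as well. A turn about C1-C6 comes with the motion. The tilt about C1-C6, counted from flat, reads about 0° at the top of the barrier, against about 20° in the starting form and about 60° in the final form.

The potential aims to copy ωB97M-V/def2-TZVPD. The energies come next, for the same three points.

Values are gas-phase electronic energy, counted from the starting minimum. The path needs a climb of 19.2 kcal/mol to the saddle point and 14.8 kcal/mol for the reverse step. The path started from a single starting conformer. Counted from the start, the final form is 4.4 kcal/mol higher. Just one of the two paths over the top was calculated.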